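Student: When this dienone closes to a ring, where along the way does the new bond to oxygen really appear, and how high is the climb?

Let us start at the reactant end of the path, with the open chain as it is drawn: `C=C/[CH:2]=[CH:9]\[CH:8]=[CH:6]/[C:5](C)=[O:7]`. Read it from the ketone. O7 is doubly bonded to C5, and C5 also carries a methyl group. From C5 a single bond leads to C6, then comes a double bond to C8, a single bond to C9, and a double bond to C2. C2 bears a vinyl group, which takes no part in the changes we are following. At this end C2 and O7 are the two termini of a chain of six atoms, and there is no bond drawn between them.

Now look at the product, `C=C[C@H:2]1[CH:9]=[CH:8][CH:6]=[C:5](C)[O:7]1`. It is a six-membered ring that holds one oxygen atom. Compare the two drawings bond by bond. C2-O7 forms, and this is the one new bond. C5-O7 drops to a single bond. C6-C5 rises to a double bond. C8-C6 drops to a single bond. C9-C8 rises to a double bond. C2-C9 drops to a single bond. Nothing breaks outright; every double bond between C2 and C5 moves along by one place, the carbonyl π bond is traded for the new σ bond, and C2 becomes a stereocentre with the vinyl group still attached.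

That leaves several things open. Do these six changes come as one event or as several? Where on the path does the transition state lie? How long is C2-O7 at different places on the way? And how high is the barrier?

Two conventions are needed for what comes next. On energies, unless something else is named, an energy here is an electronic energy at B3LYP-D3(BJ)/def2-SVP in the gas phase, and a barrier is counted from the minimum at the reactant end of the path. On bonding, the bond orders are of Wiberg's kind, in the IAO basis.

Take the question of the sequence; the calculation finds that along the path the bonds change in one stage.

Next, keep your eye on the two chain ends, C2 and O7, on the rising side of the path. There, 23% into the stretch of the path in which the bonds change, the electronic energy at B3LYP-D3(BJ)/def2-SVP in the gas phase stands at 14.4 kcal/mol above the minimum at the reactant end of the path; C2-O7 is 2.21 Å long (bond order 0.14).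

What to look for after that is the top itself. In the computed path the transition state lies at 48% of the stretch of the path in which the bonds change, and judged by how far the bond changes have come, the transition state is central. The new bond has its own mark on the way: C2-O7 is half changed at 55% of the stretch of the path in which the bonds change.

How high is the top, then? The path's own answer is a barrier of 17.8 kcal/mol in electronic energy above the minimum at the reactant end of the path at B3LYP-D3(BJ)/def2-SVP in the gas phase. A second energy evaluation on the same geometries yields a barrier of 18.9 kcal/mol in electronic energy above the minimum at the reactant end of the path at ωB97M-V/def2-TZVP//B3LYP-D3(BJ)/def2-SVP in the gas phase.

Finally, go to the far end of the stretch and look once again at the distance between C2 and O7, now as a bond of the ring: 100% into the stretch of the path in which the bonds change, the electronic energy at B3LYP-D3(BJ)/def2-SVP in the gas phase stands at 3.3 kcal/mol above the minimum at the reactant end of the path; C2-O7 is 1.50 Å long (bond order 0.86).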